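`CO[C:7]([O:3][CH2:5][C:2](c1ccco1)=[CH2:4])=[S:6]>>CO[C:7](=[O:3])[S:6][CH2:4][C:2](c1ccco1)=[CH2:5]`

`CO[C:7]([O:3][CH2:5][C:2](c1ccccc1)=[CH2:4])=[S:6]>>CO[C:7](=[O:3])[S:6][CH2:4][C:2](c1ccccc1)=[CH2:5]`

The pair shown is made of two reactions of a single class: from left to right as drawn, a [3,3] rearrangement of an O-allylic thiono compound to the S-allylic thiolo compound, drawn as one step each time.

One group separates the two reactions: the 2-furyl member carries a furan ring on C2 where the phenyl member carries a benzene ring. On the left-hand side of each reaction, C7 bears a methoxy group, a double bond to sulfur S6 and a single bond to oxygen O3. O3 is bonded to the methylene carbon C5, C5 is bonded to C2, and C2 is joined by a double bond to the terminal methylene carbon C4. On the right-hand side, S6 is bonded to C4, and C5 is the terminal methylene carbon. The right-hand side has a new bond, S6-C4, and O3-C5 is gone. C7-O3 rises to a double bond and S6-C7 drops to a single bond. C5-C2 rises to a double bond and C2-C4 drops to a single bond. On both sides of both reactions, the ring is attached directly to C2, an atom whose bonds change. C2 stands next to C4 and C5, the two carbons that carry the forming bond and the breaking bond.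

Lower means further towards the negative; at 1.0 kcal/mol or less apart, two reaction energies are too close to call; the four reaction energies are computed at B3LYP-D3(BJ)/def2-SVP for the gas phase; both reaction energies are defined alike: the difference between the reactant and the product, each at its lowest located minimum, with the left-hand side subtracted; the structures of reactants and products were optimised once, at B3LYP-D3(BJ)/def2-SVP, and their harmonic frequencies come from that level too; each free energy is that of ideal gases at 1 atm and 298.15 K.

The reaction energies in electronic energy are -16.4 kcal/mol (the 2-furyl member) and -15.0 kcal/mol (the phenyl member); the two differ by 1.4 kcal/mol, with the 2-furyl member the lower.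

In free energy, -16.2 kcal/mol is computed as the reaction energy of the 2-furyl member, -15.7 kcal/mol as that of the phenyl member, 0.5 kcal/mol from each other: no lower member is named.

Run the phenyl member's reaction forwards and the 2-furyl member's backwards, on paper: the energy of that exchange is the phenyl member's reaction energy less the 2-furyl member's.

The step from electronic energy to free energy changes the reaction energy of the 2-furyl member by +0.2 kcal/mol and that of the phenyl member by -0.7 kcal/mol; that takes the difference from +1.4 kcal/mol to +0.5 kcal/mol: a change of 0.9 kcal/mol.

For 143 pairs from 121 reactions of the class, by size, reaction energies shift by 0.8 kcal/mol in the median and differences change by 0.5 kcal/mol; eight in ten differences change by no more than 1.2 kcal/mol; of 64 pairs with a lower member in electronic energy, that member is still the lower in free energy in 47, the other one in 1, and the call is too close in 16; this pair was itself counted.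

On a further pair from this class, the difference in free energy can be put equal to the one in electronic energy, a rule that is off by 1.2 kcal/mol or less eight times out of ten; the lower member stays the lower in 47 of 64 pairs that can be ranked; one reaction energy alone shifts by 0.8 kcal/mol in the median, more than the 0.5 kcal/mol of a difference but short of double; whether the harmonic treatment is right in itself, these counts do not say.

In this pair the difference changes by 0.9 kcal/mol, within the rule's 1.2 kcal/mol; and a ranking is possible in electronic energy (the 2-furyl member lower) but not in free energy.

How often such an estimate holds was counted on some computed cases of the class; for further cases it may hold less often.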